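`C[C:1]1=[C:3](C)[C@H:9](c2ccco2)[C:8]1=O`

Take C8-C9, C8-C1, C3-C9 and C1-C3: which of these bonds have to be made, and which have to be broken? You answer that from the reaction as drawn: `C[C:1]1=[C:3](C)[C@H:9](c2ccco2)[C:8]1=O>>C[C:1](/[C:3](C)=[CH:9]\c1ccco1)=[C:8]=O`. As drawn, from left to right, this step is an electrocyclic ring opening of a cyclobutenone to a vinylketene.

What do you have on the left? The reactant is a ketone built on a four-membered ring, and that ring holds one carbon-carbon double bond. And on the right? The product is an open chain with a ketene at one end and a furan ring at the other.

Now compare the bonds, one by one. C8-C9 breaks, and the ring opens there. Does any bond form between two atoms that were apart? No. C8-C1 rises to a double bond, and C3-C9 rises to a double bond as well. C1-C3 drops to a single bond.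

What sits at these atoms? C8 carries the oxygen of the carbonyl group, while C1 and C3 each carry a methyl group. C9 is the stereocentre of the reactant, and it bears one hydrogen and the furan ring, joined through the ring carbon next to the ring oxygen. How is the product drawn across C3-C9? You find C1 and the furan ring on the same side of that double bond.

Throughout this class one molecule becomes another; everything here is at B3LYP-D3(BJ)/def2-SVP in the gas phase, the geometries and harmonic frequencies too; for both reaction energies the reactant side's energy is taken off the product side's: a difference between the minima at the two ends of the path. For this step the calculation gives a reaction energy of 1.9 kcal/mol in electronic energy and of 1.7 kcal/mol with zero-point energy: its correction is -0.2 kcal/mol. Zero-point energy is what vibrations hold even at absolute zero; no molecule is gained or lost here, so the correction reflects stiffer or softer vibrations, not more or fewer of them. Class aside, over 550 computed steps in which one molecule becomes another, none larger than 23 non-hydrogen atoms, around a median of +0.3 kcal/mol, four in five of the corrections lie from -1.0 kcal/mol to +2.1 kcal/mol; where no class is known, nothing is added to the electronic reaction energy; keep a margin of 1.8 kcal/mol. For the 127 steps counted in this class alone the correction has a median of -0.9 kcal/mol and spans -1.3 kcal/mol to -0.5 kcal/mol in four cases of five; the step told here stands over that range. For a further step of the class: take 0.9 kcal/mol off its electronic reaction energy to obtain the one with zero-point energy; margin 0.4 kcal/mol, as far as that range reaches from the median; the margins told here describe the correction's spread, not the reaction energy's accuracy. This step by the coarser rule: 1.9 kcal/mol unchanged, against 1.7 kcal/mol from the calculation, a gap of 0.2 kcal/mol, inside that rule's margin of 1.8 kcal/mol. With the class's median instead, 1.9 kcal/mol less 0.9 kcal/mol makes 1.0 kcal/mol, 0.7 kcal/mol away from the computed 1.7 kcal/mol, outside the class's margin of 0.4 kcal/mol; here the coarser rule comes nearer.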